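`CCO[C:9](=O)[O:8]/[CH:4]=[CH:3]\[CH:5]=[N:6]\C>>CCO[C:9](=O)[N:6](C)/[CH:5]=[CH:3]\[CH:4]=[O:8]`

`CS[C:9](=O)[O:8]/[CH:4]=[CH:3]\[CH:5]=[N:6]\C>>CS[C:9](=O)[N:6](C)/[CH:5]=[CH:3]\[CH:4]=[O:8]`

Read from left to right, both reactions drawn here are of one class: each is a 1,5-shift of an acyl group from oxygen to nitrogen.

Both the ethoxy member and the methylthio member are built on the same chain of five atoms: O8, C4, C3, C5 and N6. In each reactant, O8 is singly bonded to C4, C4 is doubly bonded to C3, C3 is singly bonded to C5, and C5 is doubly bonded to N6, an imine nitrogen that carries a methyl group. C4, C3 and C5 each bear one hydrogen. O8 also carries the acyl carbon C9, which holds a doubly bonded oxygen. In both reactions, N6-C9 forms and O8-C9 breaks. Along the chain, C4-O8 rises to a double bond and C5-C3 rises to a double bond; N6-C5 drops to a single bond and C3-C4 drops to a single bond. The one group that is changed is the remaining substituent on C9: an ethoxy group in the ethoxy member, a methylthio group in the methylthio member. It sits directly on the atom that gains one bond and loses another. Each product is an aldehyde at C4, with O8 as its oxygen, and its N6 carries the methyl group and the acyl group, with the ethoxy or methylthio group still on C9.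

At 1.0 kcal/mol or less a gap counts as too close to call; the geometries come from B3LYP-D3(BJ)/def2-SVP for both kinds of energy, the harmonic frequencies from the same level; for either member a barrier is the height above the reactant at its lowest located minimum; the level and the medium stay the same throughout: B3LYP-D3(BJ)/def2-SVP, in the gas phase; for the free energies every molecule counts as an ideal gas at 1 atm and 298.15 K.

In electronic energy the barrier is 14.0 kcal/mol for the ethoxy member and 12.0 kcal/mol for the methylthio member; between the two lies a gap of 2.0 kcal/mol, the methylthio member being the lower.

In free energy the calculation gives 15.4 kcal/mol for the ethoxy member and 13.6 kcal/mol for the methylthio member: the methylthio member has the lower one, by 1.8 kcal/mol.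

The ethoxy member's barrier moves by +1.4 kcal/mol from electronic energy to free energy, the methylthio member's by +1.6 kcal/mol; the gap, the methylthio member's barrier less the ethoxy member's, goes from -2.0 kcal/mol to -1.8 kcal/mol: a move of 0.2 kcal/mol.

Among 171 counted pairs that 150 reactions of the class form, 2.2 kcal/mol is the median size of a barrier's move and 0.4 kcal/mol that of a gap's; eight of ten gaps move by 1.0 kcal/mol or less; where the gap is called in electronic energy, in 104 pairs, the order holds in free energy in 93, turns in none and is too close to call in 11; this pair is among those counted.

Where a further pair of the class comes in, the gap in electronic energy stands for the gap in free energy, give or take 1.0 kcal/mol in eight cases of ten; the barriers themselves move at least twice as far: 2.2 kcal/mol in the median against 0.4 kcal/mol; how true the harmonic treatment is lies outside these numbers.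

With 0.2 kcal/mol, the move of this pair's gap lies within the 1.0 kcal/mol that eight of ten keep; the pair's order holds: the methylthio member has the lower barrier in electronic energy and in free energy.

How often such an estimate holds was counted on some computed cases of the class; for further cases it may hold less often.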